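How high is the barrier for `C[N-:4][N+:9]#[C:7]C(F)(F)F.CO/[CH:6]=[CH:8]/C>>CO[C@@H:6]1[C:7](C(F)(F)F)=[N:9][N:4](C)[C@H:8]1C`, and how far does that figure differ from one calculation to another?

Let us begin with the ring of five reacting atoms at the saddle point: N4, N9, C7, C6 and C8. Every bond that changes in this step lies among them, and three of them come from one reactant and two from the other.

Take the open chain `C[N-:4][N+:9]#[C:7]C(F)(F)F`. A methyl group stands on N4, N4 is joined to N9, and N9 is joined to C7, which bears the trifluoromethyl group. As drawn, N4 carries a negative formal charge, N9 carries a positive one, and N9 and C7 share a triple bond.

Now take the second reactant, `C/[CH:8]=[CH:6]/OC`. Its carbon-carbon double bond joins C6 and C8. C6 bears the methoxy group and C8 bears a methyl group.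

Next, read the product, `CO[C@@H:6]1[C:7](C(F)(F)F)=[N:9][N:4](C)[C@H:8]1C`. It is a ring of five atoms. Going round it, C6 is joined to C7, C7 to N9, N9 to N4, N4 to C8, and C8 back to C6. Each group stays on its own atom, and the drawing of the product shows no formal charge on N4 or N9.

Compare the two sides and the changes can be read off. C7 and C6 have no bond between them in the reactants, and C7-C6 forms. The same goes for N4 and C8: N4-C8 forms in the same step. C6-C8 drops to a single bond. C7-N9, triple as drawn in the reactant, stands as a double bond in the product. N4 and N9 are joined on both sides.

How high is the pass that leads to this ring?

Energies are electronic, at B3LYP-D3(BJ)/def2-SVP; the barrier is counted from the complex of the two partners; each number in a solvent rests on single points at the gas-phase geometries and is set against the gas phase; 0.5 kcal/mol or less counts as about the same.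

The calculation finds a barrier of 9.6 kcal/mol in the gas phase for this ring closure.

In the conductor-like model acetonitrile raises the barrier by 0.6 kcal/mol and toluene raises it by 0.4 kcal/mol: the second counts as about the same as in the gas phase.

In SMD acetonitrile raises the barrier by 0.6 kcal/mol and toluene leaves it unchanged to the tenth of a kcal/mol: the second counts as about the same as in the gas phase.

Which of the two continuum models is used, the conductor-like one or SMD, moves the barrier by no more than 0.5 kcal/mol for either solvent.

By charge is meant the IAO charge.

The labelled atoms are N4, N9 and C7 of the open chain and C6 and C8 of the carbon-carbon double bond: C7-C6 and N4-C8 form, C7-N9 goes from a triple bond to a double bond, and C6-C8 drops to a single bond.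

At the transition state the labelled atoms bear 0.19 e less charge, signs aside, than at the reactant end of the path.

In every 100 steps computed alike whose labelled atoms bear over 0.10 e less charge, signs aside, at the transition state, acetonitrile in the conductor-like model lowers the barrier in 31, raises it in 31 and leaves it about the same in 38: this step belongs to the 31 with the higher barrier; in SMD acetonitrile raises this step's barrier.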